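Look with me at which groups sit on the reacting atoms in this drawing: `CC[C@H:8]([CH2:9]C1CC1)[N+:4](C)(C)[O-:1]>>CC/[CH:8]=[CH:9]/C1CC1.C[N:4](C)[OH:1]`. As drawn, from left to right, this step is a Cope elimination. What do you have on the left? An amine oxide: N4 carries a formal positive charge and two methyl groups, and it is bonded to O1, which carries a formal negative charge. N4 is also bonded to C8, a stereocentre that bears an ethyl group and one hydrogen. Next to C8 stands C9, a methylene carbon with a cyclopropyl group, and H9 is one of its two hydrogens. Which bonds change as drawn? H9-C9 breaks, C8-N4 breaks, and H9-O1 forms. What do you get on the right? Two neutral molecules. In the alkene, C9-C8 rises to a double bond; C8 now bears the ethyl group and one hydrogen, C9 the cyclopropyl group and one hydrogen. The second product is dimethylhydroxylamine, with the former H9 now on O1.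

Counted from the reactant at its lowest located minimum: electronic energies, gas phase, geometries from B3LYP-D3(BJ)/def2-SVP throughout. This step's barrier is 17.0 kcal/mol at B3LYP-D3(BJ)/def2-SVP and 25.8 kcal/mol at ωB97M-V/def2-TZVP: it moves by +8.8 kcal/mol. That move has a median of +9.1 kcal/mol in its class (81 steps computed alike) and runs from +4.9 kcal/mol to +12.0 kcal/mol in eight of ten: this step lies inside that span. Take what B3LYP-D3(BJ)/def2-SVP gives for the barrier of a next step computed alike, add the class's median, and the result estimates the ωB97M-V/def2-TZVP barrier within an allowance of 4.2 kcal/mol: of the steps counted, eight of ten or more bear that out. Taken as it is, this step's barrier at B3LYP-D3(BJ)/def2-SVP misses the one at ωB97M-V/def2-TZVP by 8.8 kcal/mol; the sum with the median is 26.1 kcal/mol, 0.3 kcal/mol the distance left: within the allowance. This step is not among the 81 steps counted.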